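`C/[CH:6]=[S+:2]/[O-:1].C[C:8]#[C:9]Br>>C[C@@H:6]1[S:2][O:1][C:8](C)=[C:9]1Br`

`C/[CH:6]=[S+:2]/[O-:1].C[C:8]#[C:9]c1ccoc1>>C[C@@H:6]1[S:2][O:1][C:8](C)=[C:9]1c1ccoc1`

As drawn, from left to right, either reaction is a 1,3-dipolar cycloaddition of a sulfine (a thiocarbonyl oxide) to an alkyne.

One group is all that tells the two structures apart: the bromine atom on C9 of the bromo member is, in the 3-furyl member, a 3-furyl group, a five-membered ring of four carbons and one oxygen. Everything else in the drawings is shared. In the sulfine, C6 carries a methyl group and a hydrogen and is double-bonded to S2, which has a formal positive charge and holds O1, with a formal negative charge. In the alkyne, C8 and C9 are joined by a triple bond, and C8 carries a methyl group. In both members two bonds form, C6-C9 and O1-C8, and no bond breaks as drawn. C6-S2 drops to a single bond, and C9-C8 goes from a triple bond to a double bond. The changed group sits directly on a reacting atom: C9 gains the new bond to C6. Each product is a five-membered ring of C6, S2, O1, C8 and C9, with methyl groups on C6 and C8. The bromo member's product has bromine on C9, and the 3-furyl member's product has the 3-furyl group there.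

Both members' barriers are counted from the separated molecules; no lower barrier is named where the two lie within 1.0 kcal/mol; electronic energy and the gas phase apply to every barrier here; both levels use one set of geometries, optimised at B3LYP-D3(BJ)/def2-SVP.

The barriers at B3LYP-D3(BJ)/def2-SVP are 9.7 kcal/mol for the bromo member and 11.5 kcal/mol for the 3-furyl member: the two lie 1.8 kcal/mol apart, and the bromo member has the lower barrier.

The bromo member's barrier stands at 16.8 kcal/mol and the 3-furyl member's at 19.2 kcal/mol at B3LYP-D3(BJ)/def2-TZVP; the gap is 2.4 kcal/mol, and the lower barrier is the bromo member's.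

The bromo member's barrier moves by +7.1 kcal/mol from B3LYP-D3(BJ)/def2-SVP to B3LYP-D3(BJ)/def2-TZVP, the 3-furyl member's by +7.7 kcal/mol; with its sign, as the 3-furyl member's barrier less the bromo member's, the gap reads +1.8 kcal/mol and then +2.4 kcal/mol: a move of 0.6 kcal/mol.

Taking the counted pairs of the class together, 562 pairs of 457 reactions, the same change of level moves a barrier by 8.1 kcal/mol in the median and a pair's gap by 0.6 kcal/mol, sizes without sign; eight of ten gaps move by 1.0 kcal/mol or less; of the 276 pairs whose gap is called at B3LYP-D3(BJ)/def2-SVP, the order at B3LYP-D3(BJ)/def2-TZVP is the same in 217, the reverse in none and too close to call in 59; this pair is one of those counted.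

Should a further pair of this class come up, the gap at B3LYP-D3(BJ)/def2-SVP carries over to B3LYP-D3(BJ)/def2-TZVP as it is, within 1.0 kcal/mol in eight cases of ten; against a gap's 0.6 kcal/mol, a barrier's own median move is 8.1 kcal/mol: twice as much or more; these numbers leave aside how near either level comes to the truth.

This pair's own move of the gap, 0.6 kcal/mol, lies within the 1.0 kcal/mol that covers eight cases of ten; the order of the two holds, with the bromo member the lower at B3LYP-D3(BJ)/def2-SVP as at B3LYP-D3(BJ)/def2-TZVP.

How often such an estimate holds was counted on some computed cases of the class; for further cases it may hold less often.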